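Look at the step as the forecaster met it: what comes to mind on seeing `FC(F)[C:4]#[N+:5][S-:1].COC(=O)[C:8]#[C:3]C(F)(F)F>>COC(=O)[c:8]1[c:4](C(F)F)[n:5][s:1][c:3]1C(F)(F)F`? The forecaster thought that this alkyne was strongly electron poor. The step drawn here, read from left to right, is a 1,3-dipolar cycloaddition of a nitrile sulfide to an alkyne. Partner A is `FC(F)[C:4]#[N+:5][S-:1]`, which bears S1, C4 and N5, and partner B is `COC(=O)[C:8]#[C:3]C(F)(F)F`, which bears C3 and C8.

Now read the drawing with me. Partner A offers the chain C4, N5, S1, with the difluoromethyl group on C4. Partner B offers C8, which bears the ester group, and C3, which bears the trifluoromethyl group. Two bonds form, C4-C8 and S1-C3. The product is drawn with a five-membered ring. In that product you find the ester group still on C8, the trifluoromethyl group still on C3 and the difluoromethyl group still on C4, while S1 stays bonded to N5.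

So what might you say about the barrier before any calculation? The forecaster reasoned that the filled orbital of the dipole would meet the empty orbital of the alkyne. It judged that the difluoromethyl group should temper the nucleophilicity of the dipole somewhat. The forecaster argued that the alkyne would be activated enough to keep the barrier below what a neutral alkyne would demand.

How far along the path should the transition state sit? The forecaster reasoned that a reactive dipole and a strongly exothermic step would make it early. Both new bonds should then still be long at that point. And the two distances against each other? The forecaster argued that a sulfur-carbon bond would be intrinsically longer than a carbon-carbon bond. The forming S1-C3 distance should therefore be the larger of the two in absolute terms, with C4-C8 below it.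

Time to open the calculation, and you start with the height of the climb. Energies are given in electronic energy at ωB97M-V/def2-TZVP//B3LYP-D3(BJ)/def2-SVP in the gas phase, unless something else is named, and a barrier is counted from the complex of the two partners. In the calculation, on the geometries optimised at B3LYP-D3(BJ)/def2-SVP, the saddle point's and those of the minima on both sides, the barrier in electronic energy above the complex of the two partners in the gas phase comes to 7.5 kcal/mol at B3LYP-D3(BJ)/def2-SVP, 7.6 kcal/mol at B3LYP-D3(BJ)/6-31G(d), 6.3 kcal/mol at PBE0-D3(BJ)/def2-SVP, 9.7 kcal/mol at ωB97X-D/def2-SVP and 7.9 kcal/mol at ωB97M-V/def2-TZVP. The blind forecast of 11.0 kcal/mol for the barrier in electronic energy above the complex of the two partners at ωB97M-V/def2-TZVP//B3LYP-D3(BJ)/def2-SVP in the gas phase came out 3.1 kcal/mol too high.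

What does the whole step give back between its two ends? The calculation arrives at a reaction energy in electronic energy between the minima at the two ends of the path at ωB97M-V/def2-TZVP//B3LYP-D3(BJ)/def2-SVP in the gas phase that comes to -93.8 kcal/mol. What does it cost to deform each partner for the saddle point? The electronic distortion energy of partner B at B3LYP-D3(BJ)/def2-SVP in the gas phase, 8.4 kcal/mol, is smaller than that of partner A, 9.5 kcal/mol. Beside that stands an electronic interaction energy of -20.3 kcal/mol between the two distorted partners at the transition state at B3LYP-D3(BJ)/def2-SVP in the gas phase. What separates the frontier orbitals of the two partners? The gap from the HOMO of partner B to the LUMO of partner A at B3LYP-D3(BJ)/def2-SVP, 6.9 eV, is larger than the gap from the HOMO of partner A to the LUMO of partner B at B3LYP-D3(BJ)/def2-SVP, 4.6 eV.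

Now the two forming bonds, one at a time. The optimised saddle point has C4-C8 at 2.42 Å at the transition state. The forecast of 2.30 Å for C4-C8 came out 0.12 Å too short, which counts as a hit. On the sulfur side, the saddle point has S1-C3 at 2.64 Å. The forecast of 2.40 Å for S1-C3 came out 0.24 Å too short. For scale, take C4-C8 at 1.44 Å at the product end of the path and S1-C3 at 1.72 Å.

Now to the electrons. Bond orders are Wiberg bond orders in the IAO basis and charges are IAO charges, at B3LYP-D3(BJ)/def2-SVP. How far have the bonds come by the saddle point? Its structure carries a C4-C8 bond order of 0.18 at the transition state and an S1-C3 bond order of 0.24. In the bonds drawn as triple you find a C4-N5 bond order of 2.25 and a C8-C3 bond order of 2.52. C4-C8 has covered 14% of the way to its product bond order, and S1-C3 has covered 19% of the way to its product bond order. On average the two forming bonds stand at 17% of their change in bond order. The same structure has a synchronicity of 0.85 at the transition state. How much charge has crossed between the partners? Partner A has given up 0.16 e of charge at the transition state, and partner B has taken up 0.16 e of charge at the transition state.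

Where on the path does that leave the saddle point? The blind forecast that the transition state would be early holds: this is an early transition state.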